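The forecaster's first thought on seeing `c1(ccc(F)cc1)-c1[nH]c2c(ccc(c2)C2C[N:2](C)C2)c1-c1ccncc1.C[CH2:7][Br:9]>>C[CH2:7][N@+:2]1(C)C[C@H](c2ccc3c(-c4ccncc4)c(-c4ccc(F)cc4)[nH]c3c2)C1.[Br-:9]` concerned charge. It reasoned that two neutral molecules would become a separated cation and anion. The drawing shows a substitution of halide by a tertiary amine.

The drawing shows N2 in a four-membered ring, carrying a methyl group, and another carbon of that ring carries an indole that bears a pyridine ring and a fluorophenyl ring. C7 is the methylene carbon of the bromoethane, joined to a methyl group and to Br9. N2-C7 forms and C7-Br9 breaks. In the product N2 has four bonds to carbon and a positive charge, and bromide is the anion.

The forecaster thought that the transition state would have to develop a strong dipole unaided, and it expected that to add to the barrier. The forecaster reasoned that the four-membered ring would tie back the groups on N2 and leave the lone pair exposed. It thought that the extra cost of a four-coordinate nitrogen would be small. The large aromatic framework might help a little with the separating charge, although the forecaster judged it to lie too distant to do more. The methyl group on C7 should get in the way of the attack and add to the barrier. The forecaster reasoned that joining two molecules into one would put a free energy cost on top of the electronic barrier. For the geometry it expected a late transition state. It reasoned that C7-Br9 would have to stretch well beyond its normal length before the charge transfer paid off. N2-C7 should be substantially formed at that point, though longer than its final length.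

Both geometries and energies come from a neural network potential named OrbMol v2. Values are gas-phase free energy (298 K and 1 atm, low modes after Grimme), counted from the isolated molecules, unless noted. For this step the calculation returns a barrier that comes to 32.7 kcal/mol. The blind guess of 33.0 kcal/mol for the barrier turned out 0.3 kcal/mol too high. The path was traced from a single initial conformer.

Wiberg bond orders and charges were taken from GFN2-xTB. The saddle point shows N2-C7 with a bond order of 0.29 at the saddle point, beside C7-Br9 with a bond order of 0.57. By these bond orders, the transition state lies earlier than the forecaster expected.

The lengths come next. For scale, the reactant shows C7-Br9 measuring 1.96 Å at the reactant end of the path, and the product shows N2-C7 at 1.50 Å at the path's product end. Across the forming bond the saddle point has an N2-C7 length of 2.09 Å in the transition structure. The forecast of 2.08 Å for N2-C7 ended up 0.01 Å too short. Across the breaking bond the optimised structure has a C7-Br9 separation of 2.49 Å in the transition structure. The forecast of 2.58 Å for C7-Br9 turned out 0.09 Å too long. The potential stands in for ωB97M-V with def2-TZVPD.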